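`c1cncc([C:9]2=[CH:8][CH:6]=[CH:2]C[CH2:7]2)c1`

The forecaster's first thought was that the ring would do the positioning. It reasoned that H7 should travel over the diene from one carbon to another, and that no large reorganisation would be needed.

I start where it started, with the drawing. The reactant is `c1cncc([C:9]2=[CH:8][CH:6]=[CH:2]C[CH2:7]2)c1`. I see a six-membered carbocycle with a pyridyl group on C9. I walk the ring. C9 is double-bonded to C8. C8 is single-bonded to C6. C6 is double-bonded to C2. Then comes an unlabelled methylene, then C7, which carries H7 and closes back to C9. The product is `c1cncc([C:9]2=[CH:7]C[CH2:2][CH:6]=[CH:8]2)c1`. Now the former H7 sits on C2. I commit to the bond list. H7-C7 breaks. H7-C2 forms. C7-C9 rises to a double bond. C8-C6 rises to a double bond. C9-C8 drops to a single bond. C6-C2 drops to a single bond. The pyridyl group stays on C9 throughout.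

Next, what the forecaster made of this. It reasoned that the pyridyl group would stay conjugated to the diene on both sides, and that the two sides should therefore differ very little in energy. From that balance it expected a transition state near the midpoint of the transfer. The forecaster pictured H7 roughly equidistant from its two carbons, and it expected both contacts to be stretched beyond an ordinary bond from carbon to hydrogen. It thought the contact to C7 would be the marginally shorter one, since the forecaster judged the reactant diene to be slightly more stabilised, but this runs Hammond's postulate backwards: a more stable reactant implies a later transition state and a longer contact to C7. For the barrier, the forecaster argued that H7 should pass through a bent three-centre arrangement while the diene would give up part of its conjugation. It thought the pyridyl group could take up some of the developing radical-like character and that this would trim the height, but the premise is mistaken: such character would lie on C7, C8 and C2, not on C9, which bears the group.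

Now I go to the saddle point. I check that it is one: the optimised structure has a single imaginary frequency of 1530i cm-1. I ask where H7 is. On the arriving side the geometry shows an H7-C2 distance of 1.51 Å at the transition state. The forecast of 1.46 Å for H7-C2 came out 0.05 Å too short, which counts as a hit. On the leaving side I find an H7-C7 distance of 1.53 Å. For that distance, the forecast of 1.43 Å for H7-C7 came out 0.10 Å too short, which counts as a hit.

Distances are settled. I move to how much bonding H7 has on each side. A convention is needed here: the charges are IAO charges and the bond orders are of Wiberg's kind, in the IAO basis, at B3LYP-D3(BJ)/def2-SVP. The hydrogen keeps a bond order of 0.43 for H7-C7 at the transition state and has a bond order of 0.44 for H7-C2. The carbon frame comes next, with a bond order of 1.35 for C7-C9 and a bond order of 1.38 for C9-C8. On the other flank stand a bond order of 1.47 for C8-C6 and a bond order of 1.38 for C6-C2. As for progress, the two forming and breaking bonds have made 50% of their change in bond order on average. The motion of the mode tells me that of the stretching of the two forming and breaking bonds in the imaginary mode, H7-C2 makes up 50%. Regarding the course of the path, along the path the bonds change in one stage. Where does the saddle point lie between the two ends? The blind forecast that the transition state would be central holds: the transition state is central.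

Only the energies remain. I fix the convention before I quote anything: what follows is electronic energy at ωB97M-V/def2-TZVP on geometries from B3LYP-D3(BJ)/def2-SVP in the gas phase wherever nothing else is named, with each barrier counted from the reactant at its lowest located minimum. The two ends are separated by a reaction energy in electronic energy between the separate, relaxed molecules of the two sides at ωB97M-V/def2-TZVP//B3LYP-D3(BJ)/def2-SVP in the gas phase that comes to 0.6 kcal/mol. I test the medium once: going from the gas phase to a conductor-like polarizable continuum model of acetonitrile at B3LYP-D3(BJ)/def2-SVP, in electronic energy, moves the barrier, counted from the reactant at its lowest located minimum, by 0.1 kcal/mol, which counts as about the same. Then the climb itself. The saddle point stands on a barrier in electronic energy above the reactant at its lowest located minimum at ωB97M-V/def2-TZVP//B3LYP-D3(BJ)/def2-SVP in the gas phase that comes to 45.3 kcal/mol. On the height, the blind forecast of 36.0 kcal/mol for the barrier in electronic energy above the reactant at its lowest located minimum at ωB97M-V/def2-TZVP//B3LYP-D3(BJ)/def2-SVP in the gas phase came out 9.3 kcal/mol too low.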